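Take a look at this step with me: `c1coc(/[CH:7]=[CH:5]/[CH:3]=[CH2:1])c1.CCC[CH:9]=[O:2]>>CCC[C@@H:9]1[CH2:1][CH:3]=[CH:5][C@@H:7](c2ccco2)[O:2]1`. The forecaster thought of the furan ring on C7 the moment these structures appeared. That ring was expected to act as a strong donor toward any positive charge developing on C7.

Before we follow that thought, let us fix the vocabulary. The step drawn here, read from left to right, is a hetero-Diels-Alder reaction of a diene with a heterodienophile. To put names on the two molecules, partner A is `[CH2:1]=[CH:3]/[CH:5]=[CH:7]/c1ccco1`, which bears C1, C3, C5 and C7, and partner B is `CCC[CH:9]=[O:2]`, which bears O2 and C9.

Now read the drawing with me. C1 is the methylene end of the chain, and C7 is the end that carries the furan ring. C9 is the carbonyl carbon, with O2 doubly bonded to it and a propyl chain attached. C1-C9 and C7-O2 form, and the product holds a ring of six atoms: O2, C9, C1, C3, C5 and C7. C3-C5 rises to a double bond. C1-C3 drops to a single bond, C5-C7 drops to a single bond and C9-O2 drops to a single bond.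

What timing would you draw from that donor? The forecaster reasoned that the diene would engage the carbonyl carbon through its unsubstituted end, C1, first. The partial cationic character left on C7 should then spread into the furan ring. The oxygen would close onto C7 from a much greater distance. The forecaster expected a carbon-carbon bond that was short and rather advanced, along with a much longer carbon-oxygen bond that had barely begun.

And how would the climb look from the structures alone? The forecaster judged the aldehyde to be unactivated and expected no outside assistance for it. The furan ring and the pairing of a rich diene with a polar carbonyl should lower the barrier somewhat. The forecaster concluded with a single figure for the barrier. The forecaster also judged that the transition state would be central, with one bond advanced and the other still distant.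

Now let us open the calculation. Start with the new carbon-carbon contact: the optimised structure has C1-C9 measuring 1.91 Å at the transition state. The forecast of 2.05 Å for C1-C9 is 0.14 Å longer than the calculated value and counts as a hit. Now turn to the carbon-oxygen contact, where the same structure has C7-O2 measuring 2.21 Å. On this distance, the forecast of 2.45 Å for C7-O2 is 0.24 Å longer than the calculated value. For scale, the path ends with C1-C9 measuring 1.53 Å at the product end of the path and C7-O2 measuring 1.42 Å.

Distances are one gauge and bond orders are another, and the charges are IAO charges and the bond orders are of Wiberg's kind, in the IAO basis, at B3LYP-D3(BJ)/def2-SVP. How far have the new bonds come? You find C1-C9 with a bond order of 0.54 at the transition state and C7-O2 with a bond order of 0.25. Along the chain from C1 to C7, the same structure carries C1-C3 with a bond order of 1.34, C3-C5 with a bond order of 1.46 and C5-C7 with a bond order of 1.40. On the aldehyde side stands C9-O2 with a bond order of 1.40. In terms of progress, C1-C9 has covered 55% of the way to its product bond order, and C7-O2 has covered 26% of the way to its product bond order. On average the two forming bonds stand at 40% of their change in bond order, and the calculation reports a synchronicity of 0.65 at the transition state.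

Where on the path does that place the saddle point? The blind forecast that the transition state would be central holds: the saddle point is central. As for the sequence, along the path C7-O2 lags behind C1-C9, and the path runs in one stage.

Watch the two carbonyl atoms as well. The path opens with 0.28 e on C9 at the reactant end of the path and -0.39 e on O2. The saddle region then shows 0.17 e on C9 at the transition state and -0.50 e on O2.

Which pairing of frontier orbitals has the narrower gap? The gap from the HOMO of partner B to the LUMO of partner A at B3LYP-D3(BJ)/def2-SVP, 5.4 eV, is larger than the gap from the HOMO of partner A to the LUMO of partner B at B3LYP-D3(BJ)/def2-SVP, 4.8 eV.

You have seen the shape, so what of the energies? We need the convention now: here the level is M06-2X/def2-TZVP//B3LYP-D3(BJ)/def2-SVP in the gas phase, energies are told in electronic energy and a barrier is measured from the separated molecules, save where something else is named. Where does the product lie relative to the starting molecules? The computed answer is a reaction energy that comes to -22.6 kcal/mol in electronic energy between the separate, relaxed molecules of the two sides at M06-2X/def2-TZVP//B3LYP-D3(BJ)/def2-SVP in the gas phase.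

What does it cost to reach the saddle point? Each partner has to take on its transition-state shape, and then the two interact. The electronic distortion energy of partner B at B3LYP-D3(BJ)/def2-SVP in the gas phase, 18.7 kcal/mol, is smaller than that of partner A, 23.7 kcal/mol. The 23.7 kcal/mol of electronic energy to distort partner A, the 18.7 kcal/mol of electronic energy to distort partner B and the electronic interaction energy of -21.0 kcal/mol between them add up to the barrier of 21.4 kcal/mol in electronic energy above the separated molecules at B3LYP-D3(BJ)/def2-SVP in the gas phase.

One barrier remains for you. For the step itself, the calculation gives a 27.6 kcal/mol barrier in electronic energy above the separated molecules at M06-2X/def2-TZVP//B3LYP-D3(BJ)/def2-SVP in the gas phase. The blind forecast of 24.0 kcal/mol for the barrier in electronic energy above the separated molecules at M06-2X/def2-TZVP//B3LYP-D3(BJ)/def2-SVP in the gas phase lies 3.6 kcal/mol under the calculated value.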